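Start with what is drawn. The three-atom partner `[CH:9]#[N+:7][NH-:4]` has a carbon end, C9, that bears one hydrogen, a central nitrogen N7 with the formal positive charge, and a nitrogen end, N4, that bears one hydrogen and the formal negative charge. The alkene `C[C:2](C#N)=[CH2:1]` is lopsided. C2 bears both a methyl group and a cyano group, and C1 is a plain methylene end with two hydrogens.

The two molecules can close a ring in two orientations. On the substituted carbon at carbon path, C9-C2 forms and N4-C1 forms, giving `C[C@:2]1(C#N)[CH:9]=[N:7][NH:4][CH2:1]1`. On the substituted carbon at nitrogen path, C9-C1 forms and N4-C2 forms, giving `C[C@@:2]1(C#N)[NH:4][N:7]=[CH:9][CH2:1]1`. Either way the product is a ring of five atoms with a quaternary carbon at C2, the alkene double bond drops to a single bond, and the C9-N7 triple bond drops to a double bond. The fork is only about which end of the three-atom partner meets the carbon with the two groups.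

What would one say from the structures alone? The forecaster reasoned that the filled orbital of the three-atom partner would interact with the empty orbital of the cyano alkene. It thought that the filled orbital would be concentrated on C9. It reasoned that the empty orbital would be concentrated on C1, because the cyano group on C2 would pull density toward itself. The forecaster argued that the matched pairing would therefore be C9 with C1 and N4 with C2. It also expected that the carbon-carbon bond would be the tighter of the two new bonds, and that making it at the methylene end would keep it clear of the methyl and cyano groups. The forecaster expected that the substituted carbon at nitrogen path would have the lower barrier, and it thought that the gap would stay limited since both ends of the three-atom partner are unsubstituted.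

A word on conventions: barriers are counted from the separated molecules; unless something else is named they are given in electronic energy, in the gas phase, at ωB97M-V/def2-TZVP//B3LYP-D3(BJ)/def2-SVP. On which orientation comes in beneath the other, the blind forecast that the substituted carbon at nitrogen path would have the lower barrier holds: the barrier in electronic energy above the separated molecules at ωB97M-V/def2-TZVP//B3LYP-D3(BJ)/def2-SVP in the gas phase on the substituted carbon at carbon path, 7.5 kcal/mol, is higher than that on the substituted carbon at nitrogen path, 5.0 kcal/mol. For the size of the separation, the blind forecast of 2.5 kcal/mol for the gap by which the substituted carbon at nitrogen path would lie below the other, both barriers taken in electronic energy above the separated molecules at ωB97M-V/def2-TZVP//B3LYP-D3(BJ)/def2-SVP in the gas phase, came out exactly right, which counts as a hit.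

Now to the two saddle points themselves, where in each case the reacting atoms form a ring of five atoms. To read them, note that by bond order is meant the Wiberg bond order in the IAO basis, at B3LYP-D3(BJ)/def2-SVP. On the substituted carbon at carbon path, C9-C2 has made 25% of its change in bond order at the transition state of the substituted carbon at carbon path, and N4-C1 has made 30% of its change in bond order. On the substituted carbon at nitrogen path, C9-C1 has made 29% of its change in bond order at the transition state of the substituted carbon at nitrogen path, and N4-C2 has made 18% of its change in bond order. Averaged over each pair of new bonds, the mean share of their change in bond order that the two forming bonds have made at the transition state of the substituted carbon at nitrogen path, 24%, and that at the transition state of the substituted carbon at carbon path, 27%, are about the same. As for position along the way, the transition state is early in both paths. How evenly do the bond changes share the work in each case? Here the synchronicity at the transition state of the substituted carbon at nitrogen path, 0.76, is smaller than that at the transition state of the substituted carbon at carbon path, 0.90.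

The products are the next thing to check. For the two ring compounds, the reaction energy in electronic energy between the separate, relaxed molecules of the two sides at ωB97M-V/def2-TZVP//B3LYP-D3(BJ)/def2-SVP in the gas phase on the substituted carbon at carbon path, -64.3 kcal/mol, is higher than that on the substituted carbon at nitrogen path, -65.7 kcal/mol.

It is also worth a look at the energies that come straight with the geometries: the barrier in electronic energy above the separated molecules at B3LYP-D3(BJ)/def2-SVP in the gas phase on the substituted carbon at nitrogen path, 1.0 kcal/mol, is lower than that on the substituted carbon at carbon path, 4.6 kcal/mol.

That leaves the comparison of the barriers from the common zero: the barrier in electronic energy above the separated molecules at ωB97M-V/def2-TZVP//B3LYP-D3(BJ)/def2-SVP in the gas phase of the substituted carbon at carbon path lies 2.5 kcal/mol above that of the substituted carbon at nitrogen path. In the calculation, the substituted carbon at nitrogen path is favoured over the substituted carbon at carbon path, of the paths computed.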